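`C[C:6](=O)[CH2:8]/[C:5](C)=[CH:7]/N`

I start with what the drawing gives me. C6 is a carbonyl carbon with a methyl group on it. C8 is a methylene that links C6 to C5. C5 carries a methyl group and a double bond to C7, and C7 carries the amino group. Here is the step: `C[C:6](=O)[CH2:8]/[C:5](C)=[CH:7]/N>>C[C:6](=O)[C:5]1(C)[CH:7](N)[CH2:8]1`.

I read the changes off the two sides. Two bonds form, C8-C7 and C6-C5. C8-C6 breaks. C5-C7 drops to a single bond. In the product the acetyl group is bonded to C5, and C5, C7 and C8 make a three-membered ring. At the saddle point the reacting atoms form a ring of four atoms.

I take that saddle point and the minima on both sides as optimised at B3LYP-D3(BJ)/def2-SVP. Every other level is a single point on those same geometries. My questions are plain. How high is the barrier at each level? How far does the number differ from level to level? What does the reaction energy come to at each?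

Now I need energies. What follows is electronic energy at B3LYP-D3(BJ)/def2-SVP in the gas phase wherever nothing else is named, with each barrier counted from the minimum at the reactant end of the path. I begin with the level of the geometries, which gives a barrier of 72.2 kcal/mol in electronic energy above the minimum at the reactant end of the path at B3LYP-D3(BJ)/def2-SVP in the gas phase. Next I take the same name minus the dispersion term. The calculation gives a barrier of 72.8 kcal/mol in electronic energy above the minimum at the reactant end of the path at B3LYP/def2-SVP//B3LYP-D3(BJ)/def2-SVP in the gas phase. Then I change functional and basis set in one move. That step brings a barrier of 71.8 kcal/mol in electronic energy above the minimum at the reactant end of the path at ωB97M-V/def2-TZVP//B3LYP-D3(BJ)/def2-SVP in the gas phase.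

I turn to the two minima, in the same order of levels. The step has a 12.6 kcal/mol reaction energy in electronic energy between the minima at the two ends of the path at B3LYP-D3(BJ)/def2-SVP in the gas phase. Behind the dispersion term's removal stands a 13.2 kcal/mol reaction energy in electronic energy between the minima at the two ends of the path at B3LYP/def2-SVP//B3LYP-D3(BJ)/def2-SVP in the gas phase. The last of the three entries is a 9.8 kcal/mol reaction energy in electronic energy between the minima at the two ends of the path at ωB97M-V/def2-TZVP//B3LYP-D3(BJ)/def2-SVP in the gas phase.

Now I count the shifts against the geometry's own level, and I keep the same order. I start with the dispersion term: at B3LYP-D3(BJ)/def2-SVP, in electronic energy, the D3(BJ) dispersion term moves the barrier, counted from the minimum at the reactant end of the path, by 0.6 kcal/mol, which counts as about the same. One shift remains, the one to the other functional and basis set. In electronic energy in the gas phase, the change from B3LYP-D3(BJ)/def2-SVP to ωB97M-V/def2-TZVP//B3LYP-D3(BJ)/def2-SVP moves the barrier, counted from the minimum at the reactant end of the path, by 0.4 kcal/mol, which counts as about the same.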